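Which bonds are made and broken in the step `C/[N:8]=[CH:3]/[CH:5]=[CH:4]\[O:7][Si:2](C)(C)C(F)F>>C[N:8](/[CH:3]=[CH:5]\[CH:4]=[O:7])[Si:2](C)(C)C(F)F`, and what are the molecules on its two sides?

The bond N8-Si2 has to be made and the bond O7-Si2 has to be broken. As drawn, from left to right, this step is a 1,5-shift of a silyl group from oxygen to nitrogen.

The reactant is an open chain running N8, C3, C5, C4, O7, with one hydrogen on each of the three carbons. N8 is an imine nitrogen: it carries a methyl group and is doubly bonded to C3. C5 and C4 share a second double bond, with C3 and O7 cis across it. O7 is the oxygen of a silyl enol ether, singly bonded to C4 and to Si2. Si2 carries two methyl groups and a difluoromethyl group.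

The product is an enamine with an aldehyde group on C5. N8 is an amine nitrogen with three single bonds, to its methyl group, to C3 and to Si2. N8-C3 drops to a single bond, and C3-C5 rises to a double bond, with N8 and C4 cis across it. C5-C4 drops to a single bond, and C4-O7 rises to a double bond, which makes O7 the aldehyde oxygen, bonded to C4 alone.

Both levels are run on one set of geometries, from B3LYP-D3(BJ)/def2-SVP; reaction energies are differences between the reactant and the product, each at its lowest located minimum; electronic energies in the gas phase are used throughout. The reaction energy of this step is 2.1 kcal/mol at B3LYP-D3(BJ)/def2-SVP, 4.1 kcal/mol at B3LYP-D3(BJ)/def2-TZVP: the reaction energy shifts by +2.0 kcal/mol. Over 38 counted steps of this class, the shift has its median at +1.5 kcal/mol; +1.1 kcal/mol to +2.2 kcal/mol holds eight of ten; this step, not one of those counted, lies inside that span. As to a further step of the class, add 1.5 kcal/mol to the value at B3LYP-D3(BJ)/def2-SVP, and the result estimates that step's reaction energy at B3LYP-D3(BJ)/def2-TZVP, usually to within 0.7 kcal/mol, as far as that span reaches from the median; what the margin covers is the shift's spread among the counted steps, not the error of either level. For this step the rule yields 2.1 kcal/mol plus 1.5 kcal/mol, that is 3.6 kcal/mol; the calculation at B3LYP-D3(BJ)/def2-TZVP has 4.1 kcal/mol; the two values lie 0.5 kcal/mol apart, inside the margin; without the median shift the two values lie 2.0 kcal/mol apart.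

How often such an estimate holds was counted on some computed cases of the class; for further cases it may hold less often.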